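The reaction `C[C@:6]12[CH:10]=[CH:5][C@H:11]([C:2](=O)[O:4]1)[CH:9]=[C:7]2CO>>C[c:6]1[cH:10][cH:5][cH:11][cH:9][c:7]1CO.O=[C:2]=[O:4]` carries a methyl group on C6, a hydroxymethyl group on the neighbouring C7, a hydrogen on C11 and a carbonyl oxygen on C2. The step drawn here, read from left to right, is a retro-Diels-Alder loss of carbon dioxide from the bicyclic adduct of a 2-pyrone and an alkyne. The reactant has C6 and C11 as its bridgehead atoms, joined by three bridges of two atoms each: C10 and C5, C7 and C9, and the ester bridge of O4 and C2. C5-C10 and C9-C7 are its two carbon-carbon double bonds. Two molecules stand on the product side: carbon dioxide, made up of C2, O4 and the carbonyl oxygen, and an ortho-methylated benzyl alcohol, whose benzene ring consists of C6, C10, C5, C11, C9 and C7. Two bonds break, C11-C2 and C6-O4, and no bond forms between atoms that are apart in the reactant. O4-C2 rises to a double bond. C11-C5, C11-C9, C10-C6 and C6-C7, drawn single in the reactant, gain double-bond character as bonds of the benzene ring, and C5-C10 and C9-C7 become bonds of that same ring. In the product, C11 bears its hydrogen and two ring neighbours, and C6 bears its methyl group and two ring neighbours. A reaction energy is the difference between the separate, relaxed molecules of the two sides; electronic energies in the gas phase are used throughout; the two levels differ in how the energy is computed, not in the structures: the geometries are those of B3LYP-D3(BJ)/def2-SVP. This step's reaction energy reads -45.0 kcal/mol at B3LYP-D3(BJ)/def2-SVP and -40.6 kcal/mol at ωB97M-V/def2-TZVP: the reaction energy shifts by +4.4 kcal/mol. Over 367 counted steps of this class, the same change of level shifts the reaction energy by +3.6 kcal/mol in the median, by +3.0 kcal/mol to +4.4 kcal/mol in eight of ten; this step is among those counted and lies at the upper end of that span. Given a further step of the class, the class's rule gives that step's reaction energy at ωB97M-V/def2-TZVP as the one at B3LYP-D3(BJ)/def2-SVP plus 3.6 kcal/mol, give or take 0.8 kcal/mol, that span's farthest reach from its median; such a margin covers the move from one level to the other and says nothing of the error left at the second. Applied to this step, the rule turns -45.0 kcal/mol into -41.4 kcal/mol (plus 3.6 kcal/mol), where ωB97M-V/def2-TZVP gives -40.6 kcal/mol, 0.8 kcal/mol away, inside the margin.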